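`CC[C:8](/[CH:6]=[N:1]/c1cc(F)cc(F)c1)=[N+:3]=[N-:7]`

Two groups sit on C8 in `CC[C:8](/[CH:6]=[N:1]/c1cc(F)cc(F)c1)=[N+:3]=[N-:7]>>CC[c:8]1[cH:6][n:1](-c2cc(F)cc(F)c2)[n:7][n:3]1`: an ethyl group and a diazo group. The step drawn here, read from left to right, is a ring closure of an alpha-diazoimine to a 1,2,3-triazole. The diazo group runs from C8 through N3, which bears the formal positive charge, to the terminal atom N7, which bears the formal negative charge. The remaining neighbour of C8 is C6, a carbon with one hydrogen, joined by a double bond to the imine nitrogen N1. N1 also carries a phenyl ring with a fluorine atom at each of its two meta positions. Two chains thus leave C8, one through C6 to N1 and one through N3 to N7, and their end atoms N1 and N7 are unbonded in the reactant. One bond forms in this step: N1-N7 closes the chain. The product is a five-membered ring made up of C8, C6, N1, N7 and N3. In a drawing with localised bonds, N1-C6 and N3-C8 each drop to a single bond and C6-C8 rises to a double bond. N1 now bears the difluorophenyl group and has single bonds to C6 and N7, C6 bears its hydrogen, and C8 bears the ethyl group, while N3 and N7 are ring nitrogens with no substituent and no formal charge. Both barriers are electronic energies in the gas phase, counted from the minimum at the reactant end of the path, on geometries from B3LYP-D3(BJ)/def2-SVP. This step's barrier reads 7.2 kcal/mol at B3LYP-D3(BJ)/def2-SVP and 9.3 kcal/mol at ωB97M-V/def2-TZVP, a move by +2.1 kcal/mol. In its class the 39 steps computed alike have a median move of +2.3 kcal/mol; between +2.0 kcal/mol and +2.3 kcal/mol fall eight of ten moves: this step lies inside that span. For a next step of this class computed alike: add the class's median to the barrier at B3LYP-D3(BJ)/def2-SVP and allow for 0.3 kcal/mol: in eight of ten or more of these steps the sum lay that near the barrier at ωB97M-V/def2-TZVP. Left as it stands, this step's 7.2 kcal/mol at B3LYP-D3(BJ)/def2-SVP lies 2.1 kcal/mol from its barrier at ωB97M-V/def2-TZVP; the sum with the median is 9.5 kcal/mol, 0.2 kcal/mol the distance left: within the allowance. The 39 steps counted do not include this step.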